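We begin at the reactant end of the path, with the whole step written out on the board: `c1cc(-c2ccncc2)[n:1][c:4]([N:7]=[N+:8]=[N-:2])c1>>c1cc(-c2ccncc2)[n:1]2[n:2][n:8][n:7][c:4]2c1`. Let us take the left side atom by atom, unhurried. There is a six-membered ring with its ring nitrogen N1, and right beside N1 stands C4. C4 carries the azide group, a chain of three nitrogens that runs N7, N8, N2, with N7 attached to C4 and N2 at the free end. As drawn, N8 bears the formal positive charge and N2 the formal negative charge. On the other side of N1, the ring carries a second pyridine ring on the carbon next to N1. That second ring has no labelled atoms, and we see it unchanged on the right.

Now we read the right side. N2 is bonded to N1, and the chain is part of a ring. Walking round it we meet C4, N7, N8, N2 and N1, and then we are back at C4: a five-membered ring of four nitrogens and one carbon, sharing the atoms N1 and C4 with the six-membered ring. Nothing is lost and nothing is added; both sides hold the same atoms. The one bond that forms is N1-N2, and no bond is drawn as breaking.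

The step drawn here, read from left to right, is an azide-tetrazole ring closure.

The bond orders are of Wiberg's kind, in the IAO basis. In the calculation, C4-N7 and N8-N2 also belong to the bonds that change, by their computed bond orders.

So what is open on our board? How high does the path climb, where on it does the transition state lie, and where does the right side stand against the left? For all of this we need a convention for the energies. Barriers are counted from the minimum at the reactant end of the path; unless something else is named they are given in electronic energy, in the gas phase, at B3LYP-D3(BJ)/def2-SVP.

The distance to keep our eyes on is the one between N1 and N2, the two atoms of the new bond. 3% into the stretch of the path in which the bonds change, the electronic energy at B3LYP-D3(BJ)/def2-SVP in the gas phase stands at 14.4 kcal/mol above the minimum at the reactant end of the path; N1-N2 is 2.44 Å long (bond order 0.09).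

Let us go on to the top of the path. Where on the stretch does the transition state lie? The transition state lies at 50% of the stretch of the path in which the bonds change, and judged by how far the bond changes have come, the transition state is early. And how high is that top? The climb comes out as a barrier of 21.1 kcal/mol in electronic energy above the minimum at the reactant end of the path at B3LYP-D3(BJ)/def2-SVP in the gas phase. Right beside it stands a barrier of 20.2 kcal/mol in electronic energy above the minimum at the reactant end of the path at ωB97M-V/def2-TZVP//B3LYP-D3(BJ)/def2-SVP in the gas phase.

Does the path pass through an intermediate on its way across? The path runs in one stage.

We stay with the new bond. At which point of the stretch does it stand midway through its change? N1-N2 reaches half of its change at 60% of the stretch of the path in which the bonds change.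

Next we look once more at the distance between N1 and N2. 76% into the stretch of the path in which the bonds change, the electronic energy at B3LYP-D3(BJ)/def2-SVP in the gas phase stands at 16.8 kcal/mol above the minimum at the reactant end of the path; N1-N2 is 1.67 Å long (bond order 0.82).

At 76% of that stretch the path is not yet at its end: the energy there lies 13.0 kcal/mol above the minimum at the product end of the path. The calculation gives a 3.8 kcal/mol reaction energy in electronic energy between the minima at the two ends of the path at B3LYP-D3(BJ)/def2-SVP in the gas phase. This step's reaction energy is better taken from ωB97M-V/def2-TZVP, which on the same geometries gives -2.0 kcal/mol. Whether the step is uphill or downhill therefore depends on the level.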